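In `C[C@@H:4]1[C:3](=O)[CH2:8][CH2:9]1>>C[CH:4]=[CH2:9].O=[C:3]=[CH2:8]` the bonds that have to change are C4-C3, C9-C8, C4-C9 and C8-C3. Two carbon-carbon bonds break and two carbon-carbon single bonds become double bonds: this step and the other members of its class, steps that start from one molecule, taken from two public data sets and computed anew, share this pattern of bonds. The class takes in which changing bonds share an atom and leaves out all else in a structure; in size the members go up to 10 non-hydrogen atoms. The reactant is a methylcyclobutanone, one molecule built on a four-membered carbon ring, and the ring runs C3, C8, C9, C4 and back to C3. C3 is the carbonyl carbon and carries the oxygen by a double bond. C4 carries a methyl group and one hydrogen, and it is the stereocentre of the drawing. C8 and C9 are methylene carbons with two hydrogens each. Of the four ring bonds, C4-C3 and C9-C8 break, and they are opposite sides of the ring. The other two ring bonds, C4-C9 and C8-C3, each rise to a double bond. The ring is gone from both products. Propene is the fragment with the new double bond C4-C9, holding the methyl group and a hydrogen on C4 and two hydrogens on C9. Ketene is the fragment with the new double bond C8-C3, holding two hydrogens on C8 and the oxygen on C3. Counted from the minimum at the reactant end of the path: electronic energies, gas phase, geometries from B3LYP-D3(BJ)/def2-SVP throughout. The barrier of this step: 52.2 kcal/mol at B3LYP-D3(BJ)/def2-SVP; 56.4 kcal/mol at ωB97M-V/def2-TZVP; the move, +4.2 kcal/mol. Among the 67 steps of its class computed alike the median move is +4.6 kcal/mol; between +2.3 kcal/mol and +6.7 kcal/mol lie eight of ten: this step lies inside that span. The barrier at ωB97M-V/def2-TZVP of a next step computed alike is estimated by its barrier at B3LYP-D3(BJ)/def2-SVP with the class's median added, give or take 2.3 kcal/mol: the sum lay that near in eight of ten or more of the steps counted. With nothing added this step's barrier at B3LYP-D3(BJ)/def2-SVP lies 4.2 kcal/mol from the one at ωB97M-V/def2-TZVP; the class's median brings it to 56.8 kcal/mol, which is 0.4 kcal/mol off: within the allowance. This step belongs to the 67 steps counted.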